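Two bonds have to break in `CC[C@@H]1[C@@H](C(=O)OC)[C@H:4]2[CH:6]=[N:5][C@:3]1(C)[N:2]=[N:7]2>>CC[C@@H]1[C@@H](C(=O)OC)[CH:4]=[CH:6][N:5]=[C:3]1C.[N:7]#[N:2]`: C3-N2 and N7-C4. As drawn, from left to right, this step is a retro-Diels-Alder loss of dinitrogen from the bicyclic adduct of an azine and an alkene. The reactant is a bicycle with C3 and C4 as its bridgehead carbons, linked by three bridges of two atoms each. One bridge is N2 and N7, joined by a double bond, with N2 on C3 and N7 on C4. A second is N5 and C6, also joined by a double bond, with N5 on C3 and C6 on C4. The third is a pair of saturated carbons. Any two of the bridges close a six-membered ring. In the third bridge, the carbon attached to C3 carries an ethyl group and one hydrogen, and the carbon attached to C4 carries a methyl ester group and one hydrogen. The four substituents of C3 are N2, N5, a methyl group and the ethyl-bearing ring carbon. C4 holds N7, C6, the ester-bearing ring carbon and a hydrogen, and C6 carries one hydrogen. C3 and C4 are both drawn as stereocentres. N2 and N7 leave as dinitrogen, in which N2-N7 is a triple bond. The other product has one six-membered ring, made up of C3, N5, C6, C4 and the two saturated carbons. In it C3-N5 rises to a double bond, C6-N5 drops to a single bond and C4-C6 rises to a double bond. C3 now bears its methyl group on a carbon double-bonded to N5, and neither C3 nor C4 is a stereocentre. Counted from the reactant at its lowest located minimum: electronic energies, gas phase, geometries from B3LYP-D3(BJ)/def2-SVP throughout. This step's barrier reads 6.9 kcal/mol at B3LYP-D3(BJ)/def2-SVP and 5.2 kcal/mol at B3LYP-D3(BJ)/def2-TZVP, a move by -1.7 kcal/mol. That move has a median of -1.3 kcal/mol in its class (376 steps computed alike) and runs from -1.5 kcal/mol to -1.1 kcal/mol in eight of ten: this step lies under the lower end of that span. For a next step computed alike expect the barrier at B3LYP-D3(BJ)/def2-TZVP within 0.2 kcal/mol of its barrier at B3LYP-D3(BJ)/def2-SVP plus the class's median: of the steps counted, eight of ten or more bear that out. If nothing is added, this step's barrier at B3LYP-D3(BJ)/def2-SVP is 1.7 kcal/mol off the one at B3LYP-D3(BJ)/def2-TZVP; once the median is added the distance is 0.4 kcal/mol (the sum: 5.6 kcal/mol): outside the allowance. This step belongs to the 376 steps counted.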